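`C#C[C:9]1([O:5]C)[O:1][CH:6]1O`

Of the bonds C6-O5, C6-O1 and C9-O5, which has to be made and which broken in `C#C[C:9]1([O:5]C)[O:1][CH:6]1O>>C#C[C:9](=[O:1])[CH:6](O)[O:5]C`? Its class: steps of two public data sets, computed anew, in which bonds between the same elements form, break and change their order in the same pattern.

What is the reactant? `C#C[C:9]1([O:5]C)[O:1][CH:6]1O` is an epoxide: a three-membered ring of C9, O1 and C6. O1 is the ring oxygen and is bonded to both ring carbons by single bonds, and one carbon-carbon bond closes the ring.

What sits on C9? This ring carbon bears no hydrogen. Its two substituents are an ethynyl group, attached through an alkyne carbon, and a methoxy group, attached through O5.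

What sits on C6? This ring carbon bears one hydrogen and one hydroxyl group. The methoxy oxygen O5 has no bond to it in the reactant.

Which bonds change? The methoxy group changes carbon: C9-O5 breaks and C6-O5 forms, and O5 keeps its methyl group. C6-O1 breaks as well, and this opens the ring. C9-O1 rises to a double bond. One bond thus forms and two break, while a fourth changes its order, and reactant and product are isomers.

What stays untouched? The carbon-carbon bond between C9 and C6 stands on both sides of the reaction. The alkyne keeps its triple bond, and the hydroxyl group and the hydrogen stay on C6.

What is new in the product? `C#C[C:9](=[O:1])[CH:6](O)[O:5]C` is an open chain with a ketone at C9, whose oxygen is O1. C6 is now a hemiacetal carbon, bearing the methoxy group beside its hydroxyl group.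

Geometries from B3LYP-D3(BJ)/def2-SVP; on them electronic energies in the gas phase, barriers from the minimum at the reactant end of the path. This step's barrier is 46.3 kcal/mol at M06-2X/def2-TZVP and 41.2 kcal/mol at ωB97M-V/def2-TZVP: it moves by -5.1 kcal/mol. Of its class 112 steps are computed alike: for them that move has a median of -3.6 kcal/mol, and eight of ten lie between -5.0 kcal/mol and -2.8 kcal/mol: this step lies under the lower end of that span. A next step of this class computed alike: its barrier at M06-2X/def2-TZVP plus the class's median, give or take 1.4 kcal/mol, is what to expect at ωB97M-V/def2-TZVP: it held in eight of ten or more of these steps. On this step itself 46.3 kcal/mol with the median added gives 42.7 kcal/mol, 1.5 kcal/mol from the 41.2 kcal/mol at ωB97M-V/def2-TZVP: outside that allowance; with nothing added the two barriers lie 5.1 kcal/mol apart; this step is itself among the 112 steps counted.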